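Student: If I only have the two drawings, how would I estimate what it costs to close this open chain into a four-membered ring, and how does such an estimate compare with the calculation?

Tutor: Let us follow someone who tried just that. The forecaster's first thought on seeing `C[C:2](=[CH2:5])/[C:9](C)=[N:3]/N` and `C[C:2]1=[C:9](C)[N:3](N)[CH2:5]1` was that a chain of four conjugated atoms closes on itself as a four-electron electrocyclic ring closure, and that the two ends should twist in the same sense while they approach.

Now read the drawings yourself. The chain runs from the methylene carbon C5 through C2 and C9 to the nitrogen N3, which carries an amino group; C2 and C9 each carry a methyl group. In the product C5-N3 forms, so the ring has four atoms. C2-C5 drops to a single bond, C9-N3 drops to a single bond, and C9-C2 rises to a double bond.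

From there the forecaster reasoned about direction. A four-membered ring should cost energy, the delocalization of the open chain should be lost, and so the product was expected to lie above the reactant. From that the forecaster expected a late transition state, one that should look like the product. The forecaster thought that the amino group might make the nitrogen a willing partner, and that the methyl groups might stabilize the new alkene, but expected neither to change the picture. For the new bond the forecaster expected a distance shorter than in the all-carbon analogue, reasoning that the nitrogen end is smaller and the saddle point late. For the barrier the forecaster expected a value typical of thermal closures of this kind that run against the thermodynamics.

What does the calculation give? Begin with geometry. The saddle point shows a C5-N3 distance of 2.02 Å at the transition state, and the finished ring has a C5-N3 distance of 1.51 Å at the product end of the path. The path runs in one stage.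

How much bonding is there at that distance? A word on definitions: the bond orders are of Wiberg's kind, in the IAO basis and the charges are IAO charges. The saddle point has C5-N3 with a bond order of 0.57 at the transition state, and C5-N3 stands at 56% of its change in bond order. Along the old chain we find C2-C5 with a bond order of 1.28, C9-C2 with a bond order of 1.50 and C9-N3 with a bond order of 1.29. The two ends can also be followed by charge: the methylene carbon goes from C5 with a charge of -0.30 e at the reactant end of the path to C5 with a charge of -0.21 e at the transition state. For the nitrogen the pair is N3 with a charge of -0.18 e at the reactant end of the path and N3 with a charge of -0.16 e at the transition state.

Now the energies, with their convention: barriers are counted from the minimum at the reactant end of the path; unless something else is named they are given in electronic energy, in the gas phase, at B3LYP-D3(BJ)/def2-SVP. This level gives a barrier of 39.8 kcal/mol, and for the whole step a reaction energy of 19.7 kcal/mol between the minima at the two ends of the path at B3LYP-D3(BJ)/def2-SVP.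

That leaves the three guesses, one by one. On the length of the new bond: the blind forecast of 2.05 Å for C5-N3 at the transition state came out 0.03 Å too long, which counts as a hit. On the place of the saddle point along the path: the blind forecast that the transition state would be late does not hold: the saddle point is central. On the energy: the blind forecast of 44.0 kcal/mol for the barrier at B3LYP-D3(BJ)/def2-SVP came out 4.2 kcal/mol too high.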